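Question: how high is the barrier for the loss of dihydrogen from the ring carbon next to oxygen in `N#C[C@H]1CCO1`, and what does the transition state look like?

On seeing the structures, the forecaster thought of a one-center elimination. In `N#C[C@H]1C[CH2:4][O:1]1>>[H][H].N#C[C@H]1C[C-:4]=[O+:1]1` both hydrogens sit on C4, the ring carbon bonded to O1. The C4-H4a bond breaks, the C4-H4b bond breaks, and the H4a-H4b bond forms. The reacting atoms C4, H4a and H4b make a ring of three atoms at the transition state. The cyano group stands on the other ring carbon bonded to O1.

The forecaster reasoned that the oxygen lone pair would donate into the empty orbital on the divalent carbon, and that this would be the one real help in the step. Against that, the forecaster argued that two carbon-hydrogen bonds would be given up for a single hydrogen-hydrogen bond, so that the step should cost a great deal of energy. It reasoned that the small ring would add a further cost by having to hold the divalent center. The cyano group was expected to act only by induction, and its effect on the barrier was expected to be small. From this the forecaster concluded that the barrier should lie in the range it held typical of hydrogen eliminations from ether carbons.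

On the look of the saddle point, the forecaster reasoned that such a costly step should have a late transition state. It pictured an unsymmetrical arrangement, in which one hydrogen would have largely left while the other would still be partly bonded. The forecaster expected the new hydrogen-hydrogen contact to be already close to its final length, and it expected C4-H4a to be clearly stretched.

Now the calculation, geometry before energy. Both bonds from C4 to hydrogen start alike: the calculation gives C4-H4a at 1.10 Å at the reactant end of the path and C4-H4b at 1.10 Å. At the saddle point it finds lengths of 0.95 Å for H4a-H4b and 1.26 Å for C4-H4a and 1.83 Å for C4-H4b at the transition state, and the vibration that carries the molecule across has a single imaginary frequency of 943i cm-1. For comparison, the released dihydrogen has H4a-H4b at 0.76 Å at the product end of the path.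

How far have the bonds changed there? A word on the measures: the charges are IAO charges and the bond orders are of Wiberg's kind, in the IAO basis, at B3LYP-D3(BJ)/def2-SVP. By these measures the calculation gives a C4-H4a bond order of 0.56 at the transition state and a C4-H4b bond order of 0.50, beside an H4a-H4b bond order of 0.38. The bond to the ring oxygen takes part as well, with a C4-O1 bond order of 1.18. In the calculation on average the three forming and breaking bonds stand at 42% of their change in bond order, and along the path the bonds change in one stage. The two hydrogens differ in charge at the saddle point, where the calculation gives a charge of 0.15 e on H4a at the transition state and a charge of -0.05 e on H4b.

Then the energies, with their convention: unless something else is named, an energy here is an electronic energy at ωB97M-V/def2-TZVP on geometries from B3LYP-D3(BJ)/def2-SVP in the gas phase, and a barrier is counted from the minimum at the reactant end of the path. According to the calculation, the same saddle point gives a barrier in electronic energy above the minimum at the reactant end of the path in the gas phase of 90.3 kcal/mol at B3LYP-D3(BJ)/def2-SVP, 96.2 kcal/mol at M06-2X/def2-TZVP and 93.4 kcal/mol at ωB97M-V/def2-TZVP. For the whole step the calculation gives a reaction energy of 76.0 kcal/mol in electronic energy between the minima at the two ends of the path at ωB97M-V/def2-TZVP//B3LYP-D3(BJ)/def2-SVP in the gas phase.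

The verdicts, item by item. On the barrier, the blind forecast of 88.0 kcal/mol for the barrier in electronic energy above the minimum at the reactant end of the path at ωB97M-V/def2-TZVP//B3LYP-D3(BJ)/def2-SVP in the gas phase came out 5.4 kcal/mol too low. On the position of the saddle point, the blind forecast that the transition state would be late does not hold: the transition state is central. On the new bond, the blind forecast of 0.95 Å for H4a-H4b at the transition state came out exactly right, which counts as a hit. On the breaking bond chosen by the forecaster, the forecast of 1.45 Å for C4-H4a came out 0.19 Å too long.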